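Question: how high is the barrier, and what does the transition state look like, when `CC(C)C(C)(N)N` falls apart in a single step into `[H]/N=C(/C)N`, `C=CC` and `[H][H]`?

The forecaster could see the drawn structures, the list of bonds that change, the method and the medium. It could see no energy, no length and no bond order from the calculation. The labelled reaction is `C[C:7](N)([NH2:3])[CH:9](C)[CH3:5]>>[H]/[N:3]=[C:7](/C)N.C[CH:9]=[CH2:5].[H][H]`. Read off the drawing, N3-H3 breaks, C7-C9 breaks and C5-H5 breaks, while H3-H5 forms. C7-N3 rises to a double bond, and C9-C5 rises to a double bond as well. The reacting atoms H3, N3, C7, C9, C5 and H5 form a ring of six atoms at the transition state. C7 carries a second amino group and a methyl group, and C9 carries a methyl group.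

The forecaster reasoned that a cyclic loss of dihydrogen should be costly. In the forecaster's view the two hydrogens would have to come close to each other while still attached to atoms that sit a good distance apart, and it thought that the electronic reorganisation would be large. The forecaster argued that the second amino group on C7 would stabilise the nitrogen-containing product by conjugation, and that the methyl group on C9 would stabilise the alkene. It thought the bond from nitrogen to hydrogen should be easier to break than a bond from carbon to hydrogen. The forecaster concluded that these features should bring the barrier down relative to a purely hydrocarbon analogue, but that the carbon-carbon bond to be broken in the same step would keep it up. For the geometry, the forecaster expected the hydrogen transfer to have gone a long way at the saddle point. The bond from C5 to H5 should then be clearly stretched, and the new bond between the two hydrogens was expected to stand near its final length. The forecaster judged that the transition state would be central.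

Now the calculation, beginning with the geometry of the two bonds to H5. The new bond ends as H3-H5 at 0.77 Å at the product end of the path. At the saddle point the optimised structure has H3-H5 at 1.02 Å at the transition state. On this distance, the forecast of 0.98 Å for H3-H5 came out 0.04 Å too short, which counts as a hit. The bond that gives up H5 starts as C5-H5 at 1.10 Å at the reactant end of the path. On the way it reaches C5-H5 at 1.54 Å at the transition state. The forecast of 1.48 Å for C5-H5 came out 0.06 Å too short, which counts as a hit. The other two breaking bonds are found as C7-C9 at 2.69 Å and N3-H3 at 1.26 Å.

How far each bond has come is a matter of bond orders, and a convention is needed: by bond order is meant the Wiberg bond order in the IAO basis, by charge the IAO charge, at B3LYP-D3(BJ)/def2-SVP. Bond by bond, H3-H5 stands at 39% of its change in bond order at the transition state, and C5-H5 stands at 60% of its change in bond order. For the remaining pair, C7-C9 stands at 79% of its change in bond order, and N3-H3 stands at 48% of its change in bond order. Over the whole set, on average the four forming and breaking bonds stand at 57% of their change in bond order. The computed path also carries a synchronicity of 0.85 at the transition state, and the path runs in one stage. As to where the saddle point lies, the blind forecast that the transition state would be central holds: this is a central transition state.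

The energy comes last, and its convention is this: unless something else is named, an energy here is an electronic energy at ωB97M-V/def2-TZVP on geometries from B3LYP-D3(BJ)/def2-SVP in the gas phase, and a barrier is counted from the minimum at the reactant end of the path. The products lie at a 38.3 kcal/mol reaction energy in electronic energy between the minima at the two ends of the path at ωB97M-V/def2-TZVP//B3LYP-D3(BJ)/def2-SVP in the gas phase. The climb to the saddle point comes out as an 89.0 kcal/mol barrier in electronic energy above the minimum at the reactant end of the path at ωB97M-V/def2-TZVP//B3LYP-D3(BJ)/def2-SVP in the gas phase. Against that number, the blind forecast of 65.0 kcal/mol for the barrier in electronic energy above the minimum at the reactant end of the path at ωB97M-V/def2-TZVP//B3LYP-D3(BJ)/def2-SVP in the gas phase came out 24.0 kcal/mol too low.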